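I begin with the drawing. The first member runs as `CC/[N:9]=[C:2](\C)[O:7][C:8](=O)c1ccccc1Cl>>CC[N:9]([C:2](C)=[O:7])[C:8](=O)c1ccccc1Cl`. C8 is a carbonyl carbon bonded to O7, and it carries the 2-chlorophenyl group. C2 carries a methyl group and N9 an ethyl group. The second member is `CC/[N:9]=[C:2](\C)[O:7][C:8](=O)C1CC1`, with a cyclopropyl group on C8. Nothing else differs. N9-C8 forms and O7-C8 breaks. C2-O7 rises to a double bond and C2-N9 drops to a single bond. The varied group sits directly on C8, an atom that gains one bond and loses another.

Before any number, I set down a forecast made from the structures alone. The forecaster expected the 2-chlorophenyl ring to twist out of plane under its ortho chlorine. That twist should leave only weak donation into the carbonyl at C8. The forecaster reasoned that the chlorine would also withdraw electron density through the ring. Both effects should leave C8 open to attack by N9. The forecaster expected the cyclopropyl ring to act as a donor toward the carbonyl. It reasoned that this donation would stabilize the reactant and would be given up as C8 pyramidalized. The forecaster concluded that the 2-chlorophenyl member would have the lower barrier. It also guessed a size for that gap.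

Unless the sentence names something else, read every energy as electronic energy at ωB97M-V/def2-TZVP on geometries from B3LYP-D3(BJ)/def2-SVP in the gas phase and every barrier as measured from the reactant at its lowest located minimum. On the ordering of the two members, the blind forecast that the 2-chlorophenyl member would have the lower barrier holds: the barrier in electronic energy above the reactant at its lowest located minimum at ωB97M-V/def2-TZVP//B3LYP-D3(BJ)/def2-SVP in the gas phase for the cyclopropyl member, 20.6 kcal/mol, is higher than that for the 2-chlorophenyl member, 17.9 kcal/mol. The blind forecast of 2.0 kcal/mol for the gap by which the 2-chlorophenyl member would lie below the other, both barriers taken in electronic energy above the reactant at its lowest located minimum at ωB97M-V/def2-TZVP//B3LYP-D3(BJ)/def2-SVP in the gas phase, came out 0.7 kcal/mol too small, which counts as a hit. I write the change of group as one step, from the 2-chlorophenyl member to the cyclopropyl member: the barrier in electronic energy above the reactant at its lowest located minimum at ωB97M-V/def2-TZVP//B3LYP-D3(BJ)/def2-SVP in the gas phase of the cyclopropyl member lies 2.7 kcal/mol above that of the 2-chlorophenyl member.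

Now I look at each saddle point. The bonds to ask about are N9-C8 and O7-C8, both at the varied carbon. I fix the scale for them: the bond orders are of Wiberg's kind, in the IAO basis, at B3LYP-D3(BJ)/def2-SVP. The two members are about the same in the mean share of their change in bond order that the two forming and breaking bonds have made, the share of its change in bond order that N9-C8 has made, the share of its change in bond order that O7-C8 has made and the synchronicity, all at the transition state. Where does each saddle point sit on its path? The transition state is central in both members.

Next I go to the end of the step. The reaction energy in electronic energy between the reactant and the product, each at its lowest located minimum at ωB97M-V/def2-TZVP//B3LYP-D3(BJ)/def2-SVP in the gas phase for the 2-chlorophenyl member, -17.8 kcal/mol, is lower than that for the cyclopropyl member, -16.5 kcal/mol.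

I close with the two barriers on the method that made the geometries. The barrier in electronic energy above the reactant at its lowest located minimum at B3LYP-D3(BJ)/def2-SVP in the gas phase for the 2-chlorophenyl member, 16.4 kcal/mol, is lower than that for the cyclopropyl member, 19.2 kcal/mol.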